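I start with the drawing: `C[N+:1]([B-:7](F)(F)[CH2:8][C:2](c1cc(F)cc(F)c1)=[CH2:4])=[CH2:9]>>C[N:1]([B:7](F)F)[CH2:9][CH2:4][C:2](c1cc(F)cc(F)c1)=[CH2:8]`. N1 carries a methyl group, a double bond to the methylene end C9, and B7. B7 carries two fluorines and the methylene C8. The formal negative charge sits on B7, the formal positive charge on N1. C8 is joined to C2. C2 carries a phenyl ring with two fluorines on it, and a double bond to the methylene end C4. I trace the chain: C9, N1, B7, C8, C2, C4. That is six atoms, with C9 and C4 at its two ends. On the right side C4-C9 is a new bond and C8-B7 is lost. C2-C8 rises to a double bond. C4-C2 drops to a single bond. N1-C9 drops to a single bond. Both formal charges are gone on the right.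

As drawn, from left to right, this step is a transfer of the allyl group from boron to the imine carbon within the adduct of an allylborane with an imine, over a ring of six, giving an aminoborane.

Now the path. The saddle point and the minima on both sides were optimised at B3LYP-D3(BJ)/def2-SVP. In the optimised saddle point the six reacting atoms lie in a chair. Every other level here is a single point on those geometries. I have three questions. How far does each level shift the barrier? How high is the barrier at each level? What is the reaction energy at each level?

I need my convention fixed now. What follows is electronic energy at B3LYP-D3(BJ)/def2-SVP in the gas phase, with each barrier counted from the reactant at its lowest located minimum, wherever nothing else is named.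

Shifts come first, one level at a time. I open the list with B3LYP/6-31G(d). With B3LYP-D3(BJ)/def2-SVP as the reference, B3LYP/6-31G(d)//B3LYP-D3(BJ)/def2-SVP moves the barrier, counted from the reactant at its lowest located minimum, by no more than 0.3 kcal/mol, in electronic energy in the gas phase: the two values count as about the same. My next entry carries a different name, M06-2X/6-311+G(d,p). With B3LYP-D3(BJ)/def2-SVP as the reference, M06-2X/6-311+G(d,p)//B3LYP-D3(BJ)/def2-SVP gives a barrier, counted from the reactant at its lowest located minimum, that is 3.9 kcal/mol higher, in electronic energy in the gas phase. Then I work through a third name, one basis set at a time, beginning with ωB97X-D/def2-SVP. With B3LYP-D3(BJ)/def2-SVP as the reference, ωB97X-D/def2-SVP//B3LYP-D3(BJ)/def2-SVP gives a barrier, counted from the reactant at its lowest located minimum, that is 3.0 kcal/mol higher, in electronic energy in the gas phase. I change the basis set and write down the entry for ωB97X-D/6-311+G(d,p). With B3LYP-D3(BJ)/def2-SVP as the reference, ωB97X-D/6-311+G(d,p)//B3LYP-D3(BJ)/def2-SVP gives a barrier, counted from the reactant at its lowest located minimum, that is 4.7 kcal/mol higher, in electronic energy in the gas phase. One entry remains, ωB97X-D/def2-TZVP. With B3LYP-D3(BJ)/def2-SVP as the reference, ωB97X-D/def2-TZVP//B3LYP-D3(BJ)/def2-SVP gives a barrier, counted from the reactant at its lowest located minimum, that is 4.0 kcal/mol higher, in electronic energy in the gas phase.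

Now the barriers themselves, in that order. My anchor is the geometry's own level, where the saddle point stands at a 5.2 kcal/mol barrier in electronic energy above the reactant at its lowest located minimum at B3LYP-D3(BJ)/def2-SVP in the gas phase. I note a 4.9 kcal/mol barrier in electronic energy above the reactant at its lowest located minimum at B3LYP/6-31G(d)//B3LYP-D3(BJ)/def2-SVP in the gas phase. The second entry on my list is a 9.1 kcal/mol barrier in electronic energy above the reactant at its lowest located minimum at M06-2X/6-311+G(d,p)//B3LYP-D3(BJ)/def2-SVP in the gas phase. I move on and write an 8.2 kcal/mol barrier in electronic energy above the reactant at its lowest located minimum at ωB97X-D/def2-SVP//B3LYP-D3(BJ)/def2-SVP in the gas phase. Then I have a 9.9 kcal/mol barrier in electronic energy above the reactant at its lowest located minimum at ωB97X-D/6-311+G(d,p)//B3LYP-D3(BJ)/def2-SVP in the gas phase. The list closes with a 9.2 kcal/mol barrier in electronic energy above the reactant at its lowest located minimum at ωB97X-D/def2-TZVP//B3LYP-D3(BJ)/def2-SVP in the gas phase.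

That leaves the two ends of the path. The calculation gives a reaction energy that comes to -24.6 kcal/mol in electronic energy between the reactant and the product, each at its lowest located minimum at B3LYP-D3(BJ)/def2-SVP in the gas phase. I add a reaction energy that comes to -24.6 kcal/mol in electronic energy between the reactant and the product, each at its lowest located minimum at B3LYP/6-31G(d)//B3LYP-D3(BJ)/def2-SVP in the gas phase. Next I record a reaction energy that comes to -23.3 kcal/mol in electronic energy between the reactant and the product, each at its lowest located minimum at M06-2X/6-311+G(d,p)//B3LYP-D3(BJ)/def2-SVP in the gas phase. I continue with a reaction energy that comes to -26.4 kcal/mol in electronic energy between the reactant and the product, each at its lowest located minimum at ωB97X-D/def2-SVP//B3LYP-D3(BJ)/def2-SVP in the gas phase. Then comes a reaction energy that comes to -24.0 kcal/mol in electronic energy between the reactant and the product, each at its lowest located minimum at ωB97X-D/6-311+G(d,p)//B3LYP-D3(BJ)/def2-SVP in the gas phase. I finish with a reaction energy that comes to -25.6 kcal/mol in electronic energy between the reactant and the product, each at its lowest located minimum at ωB97X-D/def2-TZVP//B3LYP-D3(BJ)/def2-SVP in the gas phase.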